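One bond has to break and none has to form in `CCOC(=O)[C:1]1=[CH:6][C:9](C)(C)[S:5][CH:2]=[CH:7]1>>CCOC(=O)/[C:1]([CH:6]=[C:9](C)C)=[CH:7]/[CH:2]=[S:5]`: S5-C9 breaks. The ring as drawn has six atoms, S5, C2, C7, C1, C6 and C9, with the ester group on C1 and two methyl groups on C9. Once S5-C9 is gone, the double bonds of the drawing stand elsewhere: S5-C2, C9-C6 and C1-C7 each rise to a double bond, while C6-C1 and C7-C2 each drop to a single bond. The step drawn here, read from left to right, is a six-electron ring opening of a 2H-thiopyran, in which the bond from sulfur to the saturated ring carbon breaks, to an open-chain thiocarbonyl compound with a cis middle double bond.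

The saddle point and the minima on both sides were optimised at B3LYP-D3(BJ)/def2-SVP in the gas phase, and every other level here is a single point on those geometries. How high is the barrier to breaking S5-C9, and how far does that number differ from level to level? What reaction energy goes with it at each level?

Energies are given in electronic energy at B3LYP-D3(BJ)/def2-SVP in the gas phase, unless something else is named, and a barrier is counted from the reactant at its lowest located minimum. The shifts come ahead of the barriers. A change of basis set alone opens the series: in electronic energy in the gas phase, the change from B3LYP-D3(BJ)/def2-SVP to B3LYP-D3(BJ)/6-31G(d)//B3LYP-D3(BJ)/def2-SVP moves the barrier, counted from the reactant at its lowest located minimum, by 0.6 kcal/mol, which counts as about the same. A second functional enters next, on the basis set of the geometry's own level: in electronic energy in the gas phase, the change from B3LYP-D3(BJ)/def2-SVP to ωB97X-D/def2-SVP//B3LYP-D3(BJ)/def2-SVP raises the barrier, counted from the reactant at its lowest located minimum, by 6.2 kcal/mol. The same functional then appears with another basis set: in electronic energy in the gas phase, the change from B3LYP-D3(BJ)/def2-SVP to ωB97X-D/def2-TZVP//B3LYP-D3(BJ)/def2-SVP raises the barrier, counted from the reactant at its lowest located minimum, by 7.2 kcal/mol. Two further functionals remain, each with a basis set of its own. For the one, in electronic energy in the gas phase, the change from B3LYP-D3(BJ)/def2-SVP to M06-2X/6-311+G(d,p)//B3LYP-D3(BJ)/def2-SVP raises the barrier, counted from the reactant at its lowest located minimum, by 6.2 kcal/mol. For the other, in electronic energy in the gas phase, the change from B3LYP-D3(BJ)/def2-SVP to ωB97M-V/def2-TZVP//B3LYP-D3(BJ)/def2-SVP raises the barrier, counted from the reactant at its lowest located minimum, by 8.6 kcal/mol.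

Now the barriers themselves, in the same order of levels. The geometry's own level gives a barrier of 23.7 kcal/mol at B3LYP-D3(BJ)/def2-SVP in the gas phase, in electronic energy, above the reactant at its lowest located minimum. Beside it stands a barrier of 23.1 kcal/mol at B3LYP-D3(BJ)/6-31G(d)//B3LYP-D3(BJ)/def2-SVP in the gas phase, in electronic energy, above the reactant at its lowest located minimum. Then come a barrier of 29.9 kcal/mol at ωB97X-D/def2-SVP//B3LYP-D3(BJ)/def2-SVP in the gas phase, in electronic energy, above the reactant at its lowest located minimum, and a barrier of 30.9 kcal/mol at ωB97X-D/def2-TZVP//B3LYP-D3(BJ)/def2-SVP in the gas phase, in electronic energy, above the reactant at its lowest located minimum. The series closes with a barrier of 29.9 kcal/mol at M06-2X/6-311+G(d,p)//B3LYP-D3(BJ)/def2-SVP in the gas phase, in electronic energy, above the reactant at its lowest located minimum, and a barrier of 32.3 kcal/mol at ωB97M-V/def2-TZVP//B3LYP-D3(BJ)/def2-SVP in the gas phase, in electronic energy, above the reactant at its lowest located minimum.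

The reaction energies run through the levels in that order too. The opening entry is a reaction energy of 16.3 kcal/mol at B3LYP-D3(BJ)/def2-SVP in the gas phase, in electronic energy, between the reactant and the product, each at its lowest located minimum. Beside it stands a reaction energy of 14.2 kcal/mol at B3LYP-D3(BJ)/6-31G(d)//B3LYP-D3(BJ)/def2-SVP in the gas phase, in electronic energy, between the reactant and the product, each at its lowest located minimum. Then come a reaction energy of 19.1 kcal/mol at ωB97X-D/def2-SVP//B3LYP-D3(BJ)/def2-SVP in the gas phase, in electronic energy, between the reactant and the product, each at its lowest located minimum, and a reaction energy of 18.6 kcal/mol at ωB97X-D/def2-TZVP//B3LYP-D3(BJ)/def2-SVP in the gas phase, in electronic energy, between the reactant and the product, each at its lowest located minimum. The closing pair is a reaction energy of 18.7 kcal/mol at M06-2X/6-311+G(d,p)//B3LYP-D3(BJ)/def2-SVP in the gas phase, in electronic energy, between the reactant and the product, each at its lowest located minimum, and a reaction energy of 20.8 kcal/mol at ωB97M-V/def2-TZVP//B3LYP-D3(BJ)/def2-SVP in the gas phase, in electronic energy, between the reactant and the product, each at its lowest located minimum.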